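Which end of this three-nitrogen chain bonds to which alkyne carbon, and how high is the barrier each way?

Good question, and we can start with nothing but the drawing. In `C/[N:1]=[N+:9](\C)[N-:8]C(=O)C(F)(F)F` three nitrogens stand in a row. N1 at one end carries a methyl group. The central N9 carries a methyl group of its own and the formal plus charge. N8 at the other end carries the formal minus charge and the trifluoroacetyl group. In `[CH:5]#[C:2]c1ncco1` the triple bond joins C2 and C5. C2 bears the oxazole ring, and C5 bears a hydrogen.

The chain has two ends and the alkyne has two carbons, and that gives us two ways of pairing them. Path 1 forms N1-C5 and N8-C2, written out as `C/[N:1]=[N+:9](\C)[N-:8]C(=O)C(F)(F)F.c1coc([C:2]#[CH:5])n1>>C[N:1]1[N:9](C)[N:8](C(=O)C(F)(F)F)[C:2](c2ncco2)=[CH:5]1`. Path 2 forms N1-C2 and N8-C5, written out as `C/[N:1]=[N+:9](\C)[N-:8]C(=O)C(F)(F)F.c1coc([C:2]#[CH:5])n1>>C[N:1]1[N:9](C)[N:8](C(=O)C(F)(F)F)[CH:5]=[C:2]1c1ncco1`. Look at where the oxazole ring lands. In `C[N:1]1[CH:5]=[C:2](c2ncco2)[N:8](C(=O)C(F)(F)F)[N:9]1C` it stands on the ring carbon joined to N8, beside the trifluoroacetyl group. In `C[N:1]1[C:2](c2ncco2)=[CH:5][N:8](C(=O)C(F)(F)F)[N:9]1C` it stands on the ring carbon joined to N1, beside a methyl group. Either way, N1, N9, N8, C2 and C5 end up in a ring of five atoms, N1-N9 drops to a single bond, and C2-C5 drops to a double bond.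

Now, what would one expect from these structures alone? The forecaster reasoned that the trifluoroacetyl group would pull the negative charge of N8 into the carbonyl. It expected N1 to be the more nucleophilic end of the chain. The forecaster thought that the oxazole ring would polarize the alkyne and make C5 the more electrophilic carbon. Matching N1 with C5 and N8 with C2 should then give the favoured orbital pairing, and that pairing would be path 1. The forecaster thought that path 1 would also bring the oxazole ring near the trifluoroacetyl group. The forecaster judged that this penalty would stay moderate and that the polarization match should dominate. The forecaster expected that path 1 would have the lower barrier and that the gap between the two would stay moderate.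

The level is ωB97M-V/def2-TZVP//B3LYP-D3(BJ)/def2-SVP in the gas phase and the energies are given in electronic energy, unless something else is named; a barrier is counted from the separated molecules. Concerning the order of the two barriers, the blind forecast that path 1 would have the lower barrier does not hold: the barrier in electronic energy above the separated molecules at ωB97M-V/def2-TZVP//B3LYP-D3(BJ)/def2-SVP in the gas phase on path 1, 12.1 kcal/mol, is higher than that on path 2, 9.6 kcal/mol. The blind forecast of 2.0 kcal/mol for the gap by which path 1 would lie below the other, both barriers taken in electronic energy above the separated molecules at ωB97M-V/def2-TZVP//B3LYP-D3(BJ)/def2-SVP in the gas phase, came out 4.5 kcal/mol too large.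

Let us walk along each path to its transition state, where the reacting atoms form a ring of five atoms. By bond order is meant the Wiberg bond order in the IAO basis, by charge the IAO charge, at B3LYP-D3(BJ)/def2-SVP. The transition state is early in both paths. Take path 1 to begin with, where N1 meets C5 and N8 meets C2. N1-C5 at the transition state of path 1, 1.99 Å, is shorter than N8-C2, 2.37 Å. On path 2 the pairing is crossed, with N1 meeting C2 and N8 meeting C5. N8-C5 at the transition state of path 2, 2.00 Å, is shorter than N1-C2, 2.31 Å.

Where does that leave the fork? Path 2 is favoured over path 1, of the paths computed, and the barrier in electronic energy above the separated molecules at ωB97M-V/def2-TZVP//B3LYP-D3(BJ)/def2-SVP in the gas phase of path 1 lies 2.5 kcal/mol above that of path 2.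

Next, let us compare the two transition states atom by atom, beginning with the end that bears the methyl group: the charge on N1 at the transition state of path 2, -0.18 e, and that at the transition state of path 1, -0.18 e, are about the same. The remaining reacting atoms of path 2 carry a charge of -0.23 e on N8 at the transition state of path 2, a charge of -0.08 e on C2 and a charge of -0.12 e on C5. On path 1 these atoms carry a charge of -0.25 e on N8 at the transition state of path 1, a charge of -0.04 e on C2 and a charge of -0.16 e on C5.

And the two ring products, how do they stand against the starting molecules? The reaction energy in electronic energy between the separate, relaxed molecules of the two sides at ωB97M-V/def2-TZVP//B3LYP-D3(BJ)/def2-SVP in the gas phase on path 2, -66.2 kcal/mol, is lower than that on path 1, -64.0 kcal/mol.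

One comparison remains for the two transition states: the barrier in electronic energy above the separated molecules at B3LYP-D3(BJ)/def2-SVP in the gas phase on path 2, 3.2 kcal/mol, is lower than that on path 1, 5.7 kcal/mol.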